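`C[C:1](=[O:2])[C:5](c1ccccn1)=[C:10]=[O:8].C[C:4]#[CH:7]>>C[c:1]1[o:2][c:4](C)[cH:7][c:10](=[O:8])[c:5]1-c1ccccn1`

`COC(OC)[C:5](=[C:10]=[O:8])[C:1](C)=[O:2].C[C:4]#[CH:7]>>COC(OC)[c:5]1[c:10](=[O:8])[cH:7][c:4](C)[o:2][c:1]1C`

As drawn, from left to right, either reaction is a [4+2] cycloaddition of an alpha-oxoketene with an alkyne to a 4H-pyran-4-one.

The 2-pyridyl member and the dimethoxymethyl member differ in one group, the one on C5. In the 2-pyridyl member, that group is a pyridine ring attached through the carbon next to its nitrogen. In the dimethoxymethyl member, it is a carbon bearing two methoxy groups and one hydrogen. The rest of the drawing is common to both. C5 also carries the acetyl carbon C1, with its methyl group and its oxygen O2, and the ketene carbon C10, which is double-bonded to O8. The partner is propyne, with the hydrogen on the terminal carbon C7 and the methyl group on C4. Two bonds form: O2-C4 joins the acetyl oxygen to the methyl-bearing alkyne carbon, and C10-C7 joins the ketene carbon to the terminal alkyne carbon. No bond breaks as drawn. O2-C1 drops to a single bond, C1-C5 rises to a double bond, C5-C10 drops to a single bond, and the triple bond C4-C7 becomes a double bond. The varied group stands on C5, an atom that gains no new bond partner and is bonded directly to C10, which gains one. Each product is a pyranone, with a ring of six atoms: one oxygen and five carbons. Around that ring run O2, C1, C5, C10, C7 and C4, with C10 as the ring carbonyl carbon bearing O8 and with methyl groups on C1 and C4.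

One set of geometries, from the gas phase, serves both media; no lower barrier is named where the two lie within 1.0 kcal/mol; both members' barriers are counted from the separated molecules; all barriers here are electronic energies from one level, B3LYP-D3(BJ)/def2-SVP.

The barriers in the gas phase are 17.3 kcal/mol for the 2-pyridyl member and 13.7 kcal/mol for the dimethoxymethyl member; the gap is 3.6 kcal/mol, and the lower barrier is the dimethoxymethyl member's.

In a conductor-like polarizable continuum model of toluene the calculation gives 18.0 kcal/mol for the 2-pyridyl member and 14.9 kcal/mol for the dimethoxymethyl member: the dimethoxymethyl member has the lower barrier, by 3.1 kcal/mol.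

The 2-pyridyl member's barrier moves by +0.7 kcal/mol from the gas phase to the conductor-like model of toluene, the dimethoxymethyl member's by +1.2 kcal/mol; taken as the dimethoxymethyl member's barrier less the 2-pyridyl member's, the gap is -3.6 kcal/mol in the gas phase and -3.1 kcal/mol in the conductor-like model of toluene, a move of 0.5 kcal/mol.

With 299 pairs of 216 reactions of this class counted, by size, the median move is 1.4 kcal/mol for a barrier and 0.2 kcal/mol for a gap, and eight gaps of ten move by 0.4 kcal/mol or less; where the gap is called in the gas phase, in 196 pairs, the order holds in the conductor-like model of toluene in 181, turns in none and is too close to call in 15; the count takes in this pair too.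

Should a further pair of this class come up, the gap in the conductor-like model of toluene is estimated as the gap in the gas phase, plus or minus 0.4 kcal/mol in eight cases of ten; against a gap's 0.2 kcal/mol, a barrier's own median move is 1.4 kcal/mol: twice as much or more; the 0.4 kcal/mol comes from the spread of the gaps' moves and says nothing of the error of the continuum model.

With 0.5 kcal/mol, the move of this pair's gap lies beyond the allowance of 0.4 kcal/mol; the order of the two holds, with the dimethoxymethyl member the lower in the gas phase as in the conductor-like model of toluene.

How often such an estimate holds was counted on some computed cases of the class; for further cases it may hold less often.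

B3LYP-D3(BJ)/def2-SVP puts the gas-phase barriers too low: on the same geometries ωB97M-V/def2-TZVP gives 23.3 kcal/mol for the 2-pyridyl member and 20.8 kcal/mol for the dimethoxymethyl member.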